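These are the bonds to make and break, in the reaction as drawn: `[NH:5]=[CH2:4].O=[C:6](O)[NH2:8]>>O=[C:6](O)[NH:5][CH2:4][NH2:8]`. C4-N8 and N5-C6 are the new bonds, C6-N8 breaks, and C4-N5 drops to a single bond. Read as a bench chemist reads a scheme, this is a swap of partners. N8 leaves the carbonyl carbon C6 and ends up on C4, while N5 takes its place on C6. C6 keeps both its oxygens. Two molecules go in, one comes out, and no atom is lost.

At the saddle point, the reacting atoms C4, N5, C6 and N8 form a ring of four atoms. That saddle point and the minima on both sides were optimised at B3LYP-D3(BJ)/def2-SVP. Two other levels were then applied as single points to those structures. When I meet a barrier in a paper, I ask which level it belongs to. So there are two questions here. How high is this barrier? And by how much does the figure differ from level to level?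

Unless something else is named, an energy here is an electronic energy at B3LYP-D3(BJ)/def2-SVP in the gas phase, and a barrier is counted from the separated molecules. For the step as optimised, the calculation finds a 46.2 kcal/mol barrier in electronic energy above the separated molecules at B3LYP-D3(BJ)/def2-SVP in the gas phase. The first single point gives a 50.1 kcal/mol barrier in electronic energy above the separated molecules at B3LYP/def2-SVP//B3LYP-D3(BJ)/def2-SVP in the gas phase. The second gives a 49.4 kcal/mol barrier in electronic energy above the separated molecules at M06-2X/def2-TZVP//B3LYP-D3(BJ)/def2-SVP in the gas phase.

Now for the differences, counted against the level that supplied the structures and taken in the same order. In electronic energy in the gas phase, the change from B3LYP-D3(BJ)/def2-SVP to B3LYP/def2-SVP//B3LYP-D3(BJ)/def2-SVP raises the barrier, counted from the separated molecules, by 3.9 kcal/mol. For the second single point, in electronic energy in the gas phase, the change from B3LYP-D3(BJ)/def2-SVP to M06-2X/def2-TZVP//B3LYP-D3(BJ)/def2-SVP raises the barrier, counted from the separated molecules, by 3.1 kcal/mol.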